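`COCc1cc[c:3](-[c:4]2[n:6][o:1][c:8](=O)[o:7]2)cn1`

C3, a carbon of a pyridine ring, carries a five-membered ring through C4. In that ring C4 is bonded to N6 and O7, N6 is bonded to O1, and C8 stands between O1 and O7 and bears an exocyclic oxygen. A methoxymethyl group stands on the pyridine carbon next to the ring nitrogen. The step as drawn is `COCc1cc[c:3](-[c:4]2[n:6][o:1][c:8](=O)[o:7]2)cn1>>COCc1cc[c:3]([N:6]=[C:4]=[O:7])cn1.O=[C:8]=[O:1]`. The step drawn here, read from left to right, is a loss of carbon dioxide from a dioxazolone to an isocyanate (the Lossen type). In the isocyanate C3 is joined to N6, and C4 is joined to N6 and O7. The carbon dioxide holds C8, O1 and the exocyclic oxygen. C3-N6 forms, while C3-C4, N6-O1 and C8-O7 break.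

The forecaster reasoned that the pyridyl group on C3 would migrate somewhat reluctantly. It expected a barrier typical of fragmentations of this ring. The forecaster reasoned that N6-O1 would be the weakest bond and would stretch first. C8-O7 would only begin to loosen at the saddle point, and C3 would have moved little toward N6. The forecaster pictured carbon dioxide leaving and the aryl shift finishing after the saddle point, so that the path would run in two stages through a single transition state. The forecaster judged that the saddle point would lie roughly midway between reactant and product geometry.

Throughout, energies are given in electronic energy at B3LYP-D3(BJ)/def2-SVP in the gas phase, unless something else is named, and a barrier is counted from the minimum at the reactant end of the path. Here by bond order is meant the Wiberg bond order in the IAO basis. Along the computed path, the atoms to follow are C3, N6, O1, C8 and O7. At 2% of the stretch of the path in which the bonds change the electronic energy at B3LYP-D3(BJ)/def2-SVP in the gas phase is 11.1 kcal/mol above the minimum at the reactant end of the path, with C3-N6 at 2.40 Å (bond order 0.01), C3-C4 at 1.50 Å (1.00), N6-O1 at 1.46 Å (0.95), C8-O7 at 1.52 Å (0.83).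

Where does the transition state lie? The transition state lies at 36% of the stretch of the path in which the bonds change. For C3, N6, O1, C8 and O7, at 36% of the stretch of the path in which the bonds change the electronic energy at B3LYP-D3(BJ)/def2-SVP in the gas phase is 41.8 kcal/mol above the minimum at the reactant end of the path, with C3-N6 at 2.15 Å (bond order 0.17), C3-C4 at 1.52 Å (0.85), N6-O1 at 1.93 Å (0.35), C8-O7 at 2.13 Å (0.20). C8-O7 is thus much further broken at the saddle point than the forecaster guessed. The blind forecast that the transition state would be central holds: judged by how far the bond changes have come at the transition state, 45% on average (under 40% early, over 60% late), the transition state is central; the per cent of the stretch says where it lies on the way, which is another measure.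

The barrier comes out as a 44.4 kcal/mol barrier in electronic energy above the minimum at the reactant end of the path at ωB97M-V/def2-TZVP//B3LYP-D3(BJ)/def2-SVP in the gas phase. On the path itself the climb is a 41.8 kcal/mol barrier in electronic energy above the minimum at the reactant end of the path at B3LYP-D3(BJ)/def2-SVP in the gas phase. The blind forecast of 32.0 kcal/mol for the barrier in electronic energy above the minimum at the reactant end of the path at B3LYP-D3(BJ)/def2-SVP in the gas phase lies 9.8 kcal/mol under the calculated value.

Do the bonds change together or one after the other? Along the path C8-O7 changes before C3-N6, and along the path N6-O1 changes before C3-C4. For the two ring bonds, the blind forecast that N6-O1 would change before C8-O7 along the path is one that the numbers lean against: they put C8-O7 ahead, though not by enough on every measure for a firm call. The forecast that the path would run in two stages does not hold: the path runs in one stage.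

The point at 36% of the stretch of the path in which the bonds change is not the path's end: its energy stands 88.1 kcal/mol above the minimum at the product end of the path. The step has a -46.3 kcal/mol reaction energy in electronic energy between the minima at the two ends of the path at B3LYP-D3(BJ)/def2-SVP in the gas phase.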